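Start with the bonds, and keep your eye on the labels. In `Br[C:4]([CH:8]=[CH2:6])=[CH2:1].NC(=O)[CH:9]=[CH2:5]>>NC(=O)[C@H:9]1[CH2:1][C:4](Br)=[CH:8][CH2:6][CH2:5]1` two new bonds have to be made: C6-C5 forms and C1-C9 forms. Nothing is broken outright. Read the diene `Br[C:4]([CH:8]=[CH2:6])=[CH2:1]` next to the product. C6-C8 drops to a single bond, C4-C1 drops to a single bond, and C8-C4 between them rises to a double bond. In the acrylamide partner `NC(=O)[CH:9]=[CH2:5]`, C5-C9 drops to a single bond. Where do the substituents end up? The bromine stays on C4, the amide group stays on C9, and C9 is joined to C1, the methylene end next to the bromine-bearing carbon. The product `NC(=O)[C@@H]1CCC=C(Br)C1` is a cyclohexene.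

What does the saddle point look like? There the reacting atoms form a ring of six, the diene is s-cis, and the approach is exo. That structure, and the minima on both sides of it, were optimised at B3LYP-D3(BJ)/def2-SVP; every other level you will hear about is a single point on those structures.

Now you can ask the question that matters today. How high is the barrier, and how does the number depend on the level named beside it? One convention before any energy: unless something else is named, an energy here is an electronic energy at B3LYP-D3(BJ)/def2-SVP in the gas phase, and a barrier is counted from the separated molecules.

For the geometry's own level the calculation finds a 10.0 kcal/mol barrier in electronic energy above the separated molecules at B3LYP-D3(BJ)/def2-SVP in the gas phase, and with it a reaction energy in electronic energy between the separate, relaxed molecules of the two sides at B3LYP-D3(BJ)/def2-SVP in the gas phase that comes to -48.5 kcal/mol.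

What happens when you take the dispersion term away? You get an 18.8 kcal/mol barrier in electronic energy above the separated molecules at B3LYP/def2-SVP//B3LYP-D3(BJ)/def2-SVP in the gas phase. Stated as a difference, at B3LYP-D3(BJ)/def2-SVP, in electronic energy, the D3(BJ) dispersion term lowers the barrier, counted from the separated molecules, by 8.8 kcal/mol.

Put the term back and change the basis set. Now the climb is a 13.4 kcal/mol barrier in electronic energy above the separated molecules at B3LYP-D3(BJ)/def2-TZVP//B3LYP-D3(BJ)/def2-SVP in the gas phase. As for the shift, in electronic energy in the gas phase, the change from B3LYP-D3(BJ)/def2-SVP to B3LYP-D3(BJ)/def2-TZVP//B3LYP-D3(BJ)/def2-SVP raises the barrier, counted from the separated molecules, by 3.4 kcal/mol.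

Next on your list is ωB97X-D/def2-SVP, and here in electronic energy in the gas phase, the change from B3LYP-D3(BJ)/def2-SVP to ωB97X-D/def2-SVP//B3LYP-D3(BJ)/def2-SVP raises the barrier, counted from the separated molecules, by 3.8 kcal/mol.

And ωB97M-V/def2-TZVP? With this level, in electronic energy in the gas phase, the change from B3LYP-D3(BJ)/def2-SVP to ωB97M-V/def2-TZVP//B3LYP-D3(BJ)/def2-SVP raises the barrier, counted from the separated molecules, by 6.4 kcal/mol.

One name is left. On the same geometries you obtain an 11.8 kcal/mol barrier in electronic energy above the separated molecules at M06-2X/6-31G(d)//B3LYP-D3(BJ)/def2-SVP in the gas phase. Against the starting level, in electronic energy in the gas phase, the change from B3LYP-D3(BJ)/def2-SVP to M06-2X/6-31G(d)//B3LYP-D3(BJ)/def2-SVP raises the barrier, counted from the separated molecules, by 1.7 kcal/mol.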